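Faced with `CCc1cc([C@](C#CC2CC2)(OCC2CC2)C(F)(F)F)[c:9]([O-:5])nc1C.Fc1ccc([CH2:4][Br:1])cc1>>CCc1cc([C@](C#CC2CC2)(OCC2CC2)C(F)(F)F)[c:9]([O:5][CH2:4]c2ccc(F)cc2)nc1C.[Br-:1]`, the forecaster pictured O5 attacking C4 opposite the departing Br1. The anion on the left of the drawing is the substrate, and its partner is the fluorobenzyl bromide. As drawn, O5-C4 forms and C4-Br1 breaks, and bromine departs as an anion. In kind, the step is a displacement of halide from an alkyl halide by an aryloxide.

How high should the barrier be? The forecaster reasoned that a primary benzylic carbon would keep it down. Bromide was expected to be an excellent leaving group, and the adjacent ring should help C4 in the transition state. Against this, the forecaster argued that charge spread from O5 onto the ring would weaken the attack. The neighbouring quaternary carbon with its trifluoromethyl group should also reduce the reactivity of O5. The forecaster reasoned that strong binding of the two partners before reaction would add to the barrier as well.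

What should the transition state look like? The forecaster reasoned that a strong new carbon-oxygen bond would make the step clearly exothermic. It concluded that the transition state should be early and loose. C4-Br1 should be stretched only in part, and O5-C4 should stay far from its final length.

What is the barrier, then? Energies and structures are those of OrbMol v2, which is a neural network potential. For the energies, numbers mean gas-phase electronic energy, counted from the complex of the two partners, unless said otherwise. For this step the calculation finds a 13.9 kcal/mol barrier. The blind forecast of 9.0 kcal/mol for the barrier lies 4.9 kcal/mol under the calculated value. The path began from a single initial conformer.

What does the transition state look like? The attacking oxygen, the carbon and the bromine stand with O5-C4-Br1 at 166° in the transition structure. GFN2-xTB gave charges and Wiberg bond orders. The forming bond, the breaking bond and the ring bond to oxygen appear as O5-C4 with a bond order of 0.29 at the saddle point, C4-Br1 with a bond order of 0.51 and C9-O5 with a bond order of 1.38.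

How does charge lie between the two partners? The substrate has given up charge at the transition state, and the fluorobenzyl bromide has taken up charge at the transition state.

How long are the two changing bonds? Take the bond to bromine. The calculation gives C4-Br1 measuring 1.98 Å at the start of the path and C4-Br1 at 2.45 Å in the transition state. The forecast of 2.33 Å for C4-Br1 is 0.12 Å shorter than the calculated value.

The bond to oxygen remains. The optimised structures have O5-C4 of length 1.44 Å at the product end of the path and O5-C4 at 2.08 Å in the transition structure. The guess of 2.03 Å for O5-C4 is 0.05 Å shorter than the calculated value. The potential imitates ωB97M-V with def2-TZVPD.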